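Start with what sits where on the two partners as drawn. The diene `CO/[CH:3]=[CH:2]/[CH:9]=[CH2:4]` carries a methoxy group on its end carbon C3. Its other end, C4, is a bare methylene, and the two inner carbons C2 and C9 carry only hydrogen. The alkyne `O=[N+]([O-])[C:6]#[C:1]C(F)(F)F` has a nitro group on C6 and a trifluoromethyl group on C1, so each of its reacting carbons bears one substituent.

Either end of the diene can meet either end of the alkyne, and that gives a fork. The meta path is `CO/[CH:3]=[CH:2]/[CH:9]=[CH2:4].O=[N+]([O-])[C:6]#[C:1]C(F)(F)F>>CO[C@H:3]1[CH:2]=[CH:9][CH2:4][C:6]([N+](=O)[O-])=[C:1]1C(F)(F)F`, where C4-C6 forms and C3-C1 forms. In that product the carbon with the methoxy group is bonded to the carbon with the trifluoromethyl group. The ortho path is `CO/[CH:3]=[CH:2]/[CH:9]=[CH2:4].O=[N+]([O-])[C:6]#[C:1]C(F)(F)F>>CO[C@@H:3]1[CH:2]=[CH:9][CH2:4][C:1](C(F)(F)F)=[C:6]1[N+](=O)[O-]`, where C4-C1 forms and C3-C6 forms. There the carbon with the methoxy group is bonded to the carbon with the nitro group. Either way the product is a ring of six carbons, in which C9-C2 rises to a double bond while C2-C3 and C4-C9 drop to single bonds and C1-C6 drops from a triple to a double bond.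

From the structures alone, one would expect the methoxy group on C3 to make C4 the most nucleophilic carbon. The forecaster reasoned that the nitro group would make C1 the most electrophilic site of the alkyne. It judged that C4 meeting C1 would be the best electronic match. The meta path would pair C4 with C6, and the forecaster reasoned that this mismatch would give a weaker stabilizing interaction. The forecaster expected that the ortho path would have the lower barrier. It also reasoned that the trifluoromethyl group would blunt the polarization of the alkyne, which would keep the gap in check.

Unless something else is named, an energy here is an electronic energy at ωB97M-V/def2-TZVP on geometries from B3LYP-D3(BJ)/def2-SVP in the gas phase and a barrier is counted from the separated molecules. The blind forecast that the ortho path would have the lower barrier holds: the barrier in electronic energy above the separated molecules at ωB97M-V/def2-TZVP//B3LYP-D3(BJ)/def2-SVP in the gas phase on the meta path, 6.7 kcal/mol, is higher than that on the ortho path, 4.8 kcal/mol. Now the size of the gap: the blind forecast of 2.5 kcal/mol for the gap by which the ortho path would lie below the other, both barriers taken in electronic energy above the separated molecules at ωB97M-V/def2-TZVP//B3LYP-D3(BJ)/def2-SVP in the gas phase, came out 0.6 kcal/mol too large, which counts as a hit.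

The calculation's own account of the pair comes next. The ortho path is favoured over the meta path, of the paths computed, and the barrier in electronic energy above the separated molecules at ωB97M-V/def2-TZVP//B3LYP-D3(BJ)/def2-SVP in the gas phase of the meta path lies 1.9 kcal/mol above that of the ortho path.

What do the two transition states look like? On either path the reacting atoms form a ring of six atoms there. Bond orders are Wiberg bond orders in the IAO basis, at B3LYP-D3(BJ)/def2-SVP. On the meta path, C4-C6 has covered 25% of the way to its product bond order at the meta transition state, and C3-C1 has covered 13% of the way to its product bond order. On the ortho path, C4-C1 has covered 26% of the way to its product bond order at the ortho transition state, and C3-C6 has covered 8% of the way to its product bond order. At the ortho transition state, C3-C6 is less advanced than C4-C1.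

How far has each path come overall? The mean share of their change in bond order that the two forming bonds have made at the ortho transition state, 17%, and that at the meta transition state, 19%, are about the same. The transition state is early in both paths.

The balance between the two new bonds is the next question. The synchronicity at the ortho transition state, 0.49, is smaller than that at the meta transition state, 0.69.

Turning to the products at the far end of each path, the reaction energy in electronic energy between the separate, relaxed molecules of the two sides at ωB97M-V/def2-TZVP//B3LYP-D3(BJ)/def2-SVP in the gas phase on the ortho path, -81.4 kcal/mol, and that on the meta path, -80.6 kcal/mol, are about the same.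

Last comes the same pair of barriers from the method that built the geometries: the barrier in electronic energy above the separated molecules at B3LYP-D3(BJ)/def2-SVP in the gas phase on the meta path, 0.4 kcal/mol, is higher than that on the ortho path, -2.1 kcal/mol.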